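`C/[CH:9]=[C:6](/O)[C:3](=[O:8])[NH:7]O`

Student: How far does the barrier of this rearrangement depend on the level at which I evaluate it?

Tutor: Start with the bonds. N7-C9 forms and N7-C3 breaks, and that is the whole of what is made and lost in `C/[CH:9]=[C:6](/O)[C:3](=[O:8])[NH:7]O>>C[CH:9]([C:6](O)=[C:3]=[O:8])[NH:7]O`. In the reactant `C/[CH:9]=[C:6](/O)[C:3](=[O:8])[NH:7]O`, N7 is the nitrogen of the amide group: it carries a hydroxyl group and a hydrogen, and it is attached to the carbonyl carbon C3. C3 is joined to C6, which bears a hydroxyl group of its own, and C6 is doubly bonded to C9, the carbon with the methyl group. So N7 leaves C3 and arrives at C9, two carbons along the chain. As drawn, C6-C9 drops to a single bond and C3-C6 rises to a double bond. What remains is the product `C[CH:9]([NH:7]O)[C:6](O)=[C:3]=[O:8]`, in which C3 holds a double bond to C6 on one side and its double bond to O8 on the other.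

At the saddle point, four of the five labelled atoms form a ring, N7, C3, C6 and C9. O8 stands outside that ring.

The saddle point and the minima on both sides of it were optimised at B3LYP-D3(BJ)/def2-SVP in the gas phase; the other levels are single points on those geometries. Now the questions. How high is the climb for moving N7 across? What does each of the other levels make of the same climb? And what is the energy of the product end counted against the reactant end?

A convention comes before any energy: unless something else is named, an energy here is an electronic energy at B3LYP-D3(BJ)/def2-SVP in the gas phase, and a barrier is counted from the minimum at the reactant end of the path.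

For the climb, the barrier in electronic energy above the minimum at the reactant end of the path in the gas phase, always with the saddle point and the minima on both sides as optimised at B3LYP-D3(BJ)/def2-SVP, comes to 59.5 kcal/mol at B3LYP-D3(BJ)/def2-SVP, 59.7 kcal/mol at B3LYP/def2-SVP and 59.5 kcal/mol at ωB97M-V/def2-TZVP.

The reaction energies come next, in the same order of levels. At the geometry's own level the calculation finds a reaction energy in electronic energy between the minima at the two ends of the path at B3LYP-D3(BJ)/def2-SVP in the gas phase that comes to 35.3 kcal/mol. With the dispersion term left out there is a reaction energy in electronic energy between the minima at the two ends of the path at B3LYP/def2-SVP//B3LYP-D3(BJ)/def2-SVP in the gas phase that comes to 35.6 kcal/mol. The third level yields a reaction energy in electronic energy between the minima at the two ends of the path at ωB97M-V/def2-TZVP//B3LYP-D3(BJ)/def2-SVP in the gas phase that comes to 31.7 kcal/mol.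

That leaves your question, the shifts of the barrier against the geometry's own level. For one of the single points, going from B3LYP-D3(BJ)/def2-SVP to B3LYP/def2-SVP//B3LYP-D3(BJ)/def2-SVP, in electronic energy in the gas phase, moves the barrier, counted from the minimum at the reactant end of the path, by 0.2 kcal/mol, which counts as about the same. For the other, going from B3LYP-D3(BJ)/def2-SVP to ωB97M-V/def2-TZVP//B3LYP-D3(BJ)/def2-SVP, in electronic energy in the gas phase, moves the barrier, counted from the minimum at the reactant end of the path, by 0.0 kcal/mol, which counts as about the same.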